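`C[C:6](C)=[S+:7][O-:9].Clc1cccc([C:4]#[CH:5])c1`

Two methyl groups sit on C6 of the sulfine, and C6 is doubly bonded to S7, which bears a formal positive charge and carries O9 with a formal negative charge. On the alkyne, C4 bears a benzene ring with a chlorine on it, while C5 bears hydrogen. These two molecules meet in `C[C:6](C)=[S+:7][O-:9].Clc1cccc([C:4]#[CH:5])c1>>C[C:6]1(C)[S:7][O:9][C:4](c2cccc(Cl)c2)=[CH:5]1`.

The step drawn here, read from left to right, is a 1,3-dipolar cycloaddition of a sulfine (a thiocarbonyl oxide) to an alkyne.

Two bonds form, C6-C5 and O9-C4, and a ring of five atoms closes through C6, S7, O9, C4 and C5. C6-S7 drops to a single bond. C5-C4 is drawn triple on the left and double on the right.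

How high is the barrier of this step, and how far does the number differ from level to level? The saddle point and the minima on both sides were optimised at B3LYP-D3(BJ)/def2-SVP. Every other level here is a single point on those structures.

Here the level is B3LYP-D3(BJ)/def2-SVP in the gas phase, energies are told in electronic energy and a barrier is measured from the separated molecules, save where something else is named. The calculation finds a barrier of 12.9 kcal/mol above the separated molecules, in electronic energy at B3LYP-D3(BJ)/def2-SVP in the gas phase. For the step from end to end there is a reaction energy that comes to -60.1 kcal/mol between the separate, relaxed molecules of the two sides, in electronic energy at B3LYP-D3(BJ)/def2-SVP in the gas phase.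

What do other basis sets give with the functional kept? One such level yields a barrier of 12.2 kcal/mol above the separated molecules, in electronic energy at B3LYP-D3(BJ)/6-31G(d)//B3LYP-D3(BJ)/def2-SVP in the gas phase. Beside it stands a reaction energy that comes to -58.9 kcal/mol between the separate, relaxed molecules of the two sides, in electronic energy at B3LYP-D3(BJ)/6-31G(d)//B3LYP-D3(BJ)/def2-SVP in the gas phase. With B3LYP-D3(BJ)/def2-SVP as the reference, B3LYP-D3(BJ)/6-31G(d)//B3LYP-D3(BJ)/def2-SVP moves the barrier, counted from the separated molecules, by no more than 0.7 kcal/mol, in electronic energy in the gas phase: the two values count as about the same.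

The triple-zeta basis set comes next, with a barrier of 20.5 kcal/mol above the separated molecules, in electronic energy at B3LYP-D3(BJ)/def2-TZVP//B3LYP-D3(BJ)/def2-SVP in the gas phase. Its companion is a reaction energy that comes to -41.6 kcal/mol between the separate, relaxed molecules of the two sides, in electronic energy at B3LYP-D3(BJ)/def2-TZVP//B3LYP-D3(BJ)/def2-SVP in the gas phase. With B3LYP-D3(BJ)/def2-SVP as the reference, B3LYP-D3(BJ)/def2-TZVP//B3LYP-D3(BJ)/def2-SVP gives a barrier, counted from the separated molecules, that is 7.6 kcal/mol higher, in electronic energy in the gas phase.

And with other functionals? The first of them yields a barrier of 19.4 kcal/mol above the separated molecules, in electronic energy at PBE0-D3(BJ)/def2-TZVP//B3LYP-D3(BJ)/def2-SVP in the gas phase. The same step then has a reaction energy that comes to -50.0 kcal/mol between the separate, relaxed molecules of the two sides, in electronic energy at PBE0-D3(BJ)/def2-TZVP//B3LYP-D3(BJ)/def2-SVP in the gas phase. With B3LYP-D3(BJ)/def2-SVP as the reference, PBE0-D3(BJ)/def2-TZVP//B3LYP-D3(BJ)/def2-SVP gives a barrier, counted from the separated molecules, that is 6.5 kcal/mol higher, in electronic energy in the gas phase.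

A range-separated functional in the split-valence basis gives a barrier of 18.3 kcal/mol above the separated molecules, in electronic energy at ωB97X-D/def2-SVP//B3LYP-D3(BJ)/def2-SVP in the gas phase. Alongside comes a reaction energy that comes to -64.4 kcal/mol between the separate, relaxed molecules of the two sides, in electronic energy at ωB97X-D/def2-SVP//B3LYP-D3(BJ)/def2-SVP in the gas phase. With B3LYP-D3(BJ)/def2-SVP as the reference, ωB97X-D/def2-SVP//B3LYP-D3(BJ)/def2-SVP gives a barrier, counted from the separated molecules, that is 5.4 kcal/mol higher, in electronic energy in the gas phase.

What remains is the last level of the series, which gives a barrier of 23.5 kcal/mol above the separated molecules, in electronic energy at ωB97M-V/def2-TZVP//B3LYP-D3(BJ)/def2-SVP in the gas phase. With it goes a reaction energy that comes to -48.9 kcal/mol between the separate, relaxed molecules of the two sides, in electronic energy at ωB97M-V/def2-TZVP//B3LYP-D3(BJ)/def2-SVP in the gas phase. With B3LYP-D3(BJ)/def2-SVP as the reference, ωB97M-V/def2-TZVP//B3LYP-D3(BJ)/def2-SVP gives a barrier, counted from the separated molecules, that is 10.6 kcal/mol higher, in electronic energy in the gas phase.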